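`CC(=O)[N-:2][N+:7](C)=[CH2:3].COC(=O)O[CH:6]=[CH2:9]>>COC(=O)O[C@H:6]1[CH2:3][N:7](C)[N:2](C(C)=O)[CH2:9]1`

`CC(=O)[N-:2][N+:7](C)=[CH2:3].C1CC1[CH:6]=[CH2:9]>>CC(=O)[N:2]1[N:7](C)[CH2:3][C@@H:6](C2CC2)[CH2:9]1`

The pair shown is made of two reactions of a single class: from left to right as drawn, a 1,3-dipolar cycloaddition of an azomethine imine to an alkene each time.

Both the methoxycarbonyloxy member and the cyclopropyl member start from the same azomethine imine. It has two linked nitrogens: N2 carries the acetyl group and the negative formal charge, while N7 carries a methyl group and the positive formal charge and is double-bonded to the methylene end C3. The other molecule on each left-hand side is an alkene, with a double bond between C6 and the methylene end C9. Each right-hand side is one neutral molecule built around a five-membered ring of two nitrogens and three carbons. Two bonds are new there: C3-C6 forms and N2-C9 forms. The old double bonds are gone: C3-N7 drops to a single bond and C6-C9 drops to a single bond. The formal charges on N2 and N7 are gone as well. The one group that changes stands directly on C6, an atom whose bonds change, on both sides of each reaction. The methoxycarbonyloxy member has the methoxycarbonyloxy group there, attached through an oxygen. The cyclopropyl member has a cyclopropyl ring there, attached through one of its carbons.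

The four reaction energies are electronic energies, computed at B3LYP-D3(BJ)/def2-SVP; the four numbers rest on the structures optimised in the gas phase; which member has the lower, that is the more negative, reaction energy is said only for differences above 1.0 kcal/mol; a reaction energy is, for both members, the difference between the separate, relaxed molecules of the two sides, left-hand side subtracted from right-hand side.

In the gas phase the reaction energy of the methoxycarbonyloxy member is -48.6 kcal/mol and that of the cyclopropyl member -46.3 kcal/mol: the methoxycarbonyloxy member is lower in reaction energy by 2.3 kcal/mol.

In a conductor-like polarizable continuum model of acetonitrile the methoxycarbonyloxy member shows a reaction energy of -45.8 kcal/mol, the cyclopropyl member one of -43.5 kcal/mol; the difference comes to 2.3 kcal/mol, and the lower value belongs to the methoxycarbonyloxy member.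

Run the cyclopropyl member's reaction forwards and the methoxycarbonyloxy member's backwards, on paper: the energy of that exchange is the cyclopropyl member's reaction energy less the methoxycarbonyloxy member's.

The methoxycarbonyloxy member's reaction energy shifts by +2.8 kcal/mol between the gas phase and the conductor-like model of acetonitrile; the cyclopropyl member's shifts by +2.8 kcal/mol; the difference is +2.3 kcal/mol both times: unchanged to the tenth.

Within the class (113 counted pairs from 146 reactions), this change of medium shifts a reaction energy by 4.2 kcal/mol and the difference within a pair by 1.0 kcal/mol, median sizes; in eight pairs out of ten the difference changes by at most 1.7 kcal/mol; for the 82 pairs that can be ranked in the gas phase, the ranking in the conductor-like model of acetonitrile is the same in 71, reversed in 1 and too close to call in 10; this pair is part of that count.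

For one more pair from the class, estimate the difference in the conductor-like model of acetonitrile by the one in the gas phase; eight times out of ten the two lie within 1.7 kcal/mol; in 71 of the 82 ranked pairs the lower member stays the same; single reaction energies are shifted at least twice as much, 4.2 kcal/mol against 1.0 kcal/mol in the median; whether the continuum model is right in itself, these counts do not say.

The rule holds exactly here: the difference is the same to the tenth at both settings; the ranking is the same both times: the methoxycarbonyloxy member lies lower in the gas phase and in the conductor-like model of acetonitrile.

How often such an estimate holds was counted on some computed cases of the class; for further cases it may hold less often.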